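Every bond, every label and every stereocentre stay the same on both sides of this step, and start and end are drawn alike: `O=[C:6](c1cccs1)[NH:2][C@@H:5]1[O:3][C@@H:1]([C:9](=O)O)[C@@H:7]([OH:12])[C@@H:8]([OH:4])[C@@H:13]1[OH:11]`. The moving part is the ring C5-C13-C8-C7-C1-O3, in which the ring oxygen O3 joins C1 to C5. Amide nitrogen N2 on C5 leads through carbonyl carbon C6 to a thiophene ring, the acid carbon C9 sits on C1, and the hydroxyl oxygens O11, O4 and O12 sit on C13, C8 and C7. No bond forms or breaks: this is a tetrahydropyran ring leaving its chair. The chair is the one in which N2 on C5 is axial, O11 on C13 is equatorial, O4 on C8 is equatorial, O12 on C7 is axial and C9 on C1 is equatorial. The origin of energies and coordinates is a neural network potential named OrbMol v2.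

The forecaster began from the usual climb of a plain oxygen ring of this type and its usual height once twisted. It judged the starting chair a fairly good one, with its two axial groups on opposite faces and clear of each other. Axial N2 drew stabilisation from O3 donating into the carbon-nitrogen bond, and the forecaster reasoned that twisting weakened that overlap. It also saw O12 reaching the acid carbonyl and the hydroxyls O11, O4 and O12 forming a chain, which eclipsing around C13-C8 and C8-C7 stretched at the crest, and it placed the barrier slightly above the usual value. On the far side, it reasoned, N2 moved towards a pseudo-equatorial position and the amide hydrogen or the hydroxyls found new partners, such as the acid group. It treated the thiophene amide as a passive passenger. These gains offset part of the loss, it concluded, and left the end form moderately uphill, not severely so.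

From the chair the ring moves to a boat-like form. A turn about N2-C5 comes with the motion, and C13-O11 turns as well on the way. The total pucker of the ring goes from 0.57 Å in the chair to 0.57 Å at the top and to 0.70 Å in the boat-like form. Barriers count from the starting form, in gas-phase electronic energy, if nothing else is said. The path begins with a climb of 6.7 kcal/mol in electronic energy to the saddle point. The path started from a single initial conformer. The guess of 10.5 kcal/mol for the barrier in electronic energy lay 3.8 kcal/mol too high. The profile also holds a free energy barrier of 6.1 kcal/mol at 298 K (low modes treated after Grimme) and a return barrier of 2.0 kcal/mol in electronic energy. The potential was fitted to ωB97M-V with def2-TZVPD. The end lies 4.7 kcal/mol above the start in electronic energy. The guess for end minus start in electronic energy, 5.5 kcal/mol, turned out 0.8 kcal/mol too high. In free energy at 298 K, the end minus the start is 4.1 kcal/mol. Other ways out of this chair, and the other chair, were not computed. Whether this chair is the lower of the two was not computed.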